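`[cH:5]1c(C(NC[C@@H](N)C(=O)O)=O)[nH]c2[c:9]1[c:3]([cH:7]cc2)-[c:10]1[cH:1]ccc[c:8]1[CH3:6]`
`n1cc[nH]c1[C@@H]1c2[c:11](CC1)[c:18](-[c:17]1[n:15]([CH3:12])nc[cH:14]1)[cH:13]cc2`

A: The part that moves is one single bond joining two rings, C10-C3 in `[cH:5]1c(C(NC[C@@H](N)C(=O)O)=O)[nH]c2[c:9]1[c:3]([cH:7]cc2)-[c:10]1[cH:1]ccc[c:8]1[CH3:6]`, case A, and C17-C18 in `n1cc[nH]c1[C@@H]1c2[c:11](CC1)[c:18](-[c:17]1[n:15]([CH3:12])nc[cH:14]1)[cH:13]cc2`, case B.
B: In each the step is a biaryl-type turn through the plane.
A: Alike in both, the axis links carbon to carbon, and C3 and C18 each sit in a benzene ring fused to a five-membered ring.
B: The partner rings differ: C10 belongs to a benzene ring, C17 to a pyrazole ring whose two nitrogens are neighbours.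
A: The fused rings differ as well: a pyrrole ring in case A, where C9 is bonded to the carbon bearing H5, and an all-carbon saturated ring in case B, where C11 is bonded to a methylene group.
B: The source of the geometries and energies is OrbMol v2 (a neural network potential). What sits beside each axis?
A: Next to the axis of case A, C8 bears a methyl group, C1 bears a hydrogen, C9 belongs to a fused ring and C7 bears a hydrogen. Next to the axis of case B, N15 bears a methyl group, C14 bears a hydrogen, C11 belongs to a fused ring and C13 bears a hydrogen.
B: Which atoms pass each other in the turn?
A: At the saddle point C8 of case A faces C7 and C1 faces C9. In the flat form of case B N15 lines up with C13, and C14 with C11.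
B: How does the turn run in case A?
A: The twist about C10-C3 of case A goes from about 60° before the turn to 0° at the saddle point and to about 60° after the turn. At the saddle point the dihedral angle C8-C10-C3-C9 of case A comes to -179°. At the saddle point, where C8 of case A meets C7, H6···H7 is down to 1.91 Å. At the saddle point, where C1 of case A meets C9, H1···H5 is down to 1.68 Å.
B: What happens at the axis itself?
A: At the saddle point C10-C3 of case A comes to 1.51 Å; it is 1.49 Å before the turn and 1.49 Å after the turn. Before the turn the angle C8-C10-C3 of case A is 122°, at the saddle point 126°, after the turn 122°.
B: The potential mimics ωB97M-V in def2-TZVPD. And how does the turn run in case B?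
A: Before the turn the twist of one ring against the other of case B is about 50°, at the saddle point 5°, after the turn about 60°. Where N15 of case B passes C13, H12···H13 closes to 2.04 Å at the transition state.
B: What does each turn cost?
A: Barriers count from the starting form, in gas-phase electronic energy. The turn passes a saddle point 14.1 kcal/mol above the start for case A and meets a 5.8 kcal/mol barrier for case B.
B: A single starting conformer stands behind each barrier. Where do the two turns end?
A: The end of case A lies at 0.0 kcal/mol against the start, which counts as level. End minus start of case B comes to 0.6 kcal/mol, and the two count as level.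
B: The barrier of case A is 8.3 kcal/mol higher than that of case B.
A: The drawings carry other features too: an amide chain on the pyrrole ring in case A, an imidazole ring on the saturated ring in case B.
B: The molecules differ in more than the groups next to the axis.
A: And the path over the top?
B: Each molecule has one computed saddle point here, and more may exist.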